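Here is the step, as drawn: `COC(=O)[N-:7][N+:8](C)=[CH2:9].Br[C:5]#[CH:3]>>COC(=O)[N:7]1[N:8](C)[CH2:9][C:5](Br)=[CH:3]1`. What sits at the reacting atoms on the left? In `[CH2:9]=[N+:8](C)[N-:7]C(=O)OC`, N7 carries a methoxycarbonyl group and a formal negative charge. Its neighbour N8 carries a methyl group and a formal positive charge, and it is double-bonded to C9, a methylene end. The partner is bromoacetylene, `[CH:3]#[C:5]Br`, with a triple bond between C5 and C3: bromine sits on C5, hydrogen on C3. As drawn, from left to right, this step is a 1,3-dipolar cycloaddition of an azomethine imine to an alkyne.

Now you turn to the right side, `COC(=O)[N:7]1[CH:3]=[C:5](Br)[CH2:9][N:8]1C`. What is new there? C9-C5 forms, so the methylene end binds the carbon that bears bromine. N7-C3 forms, so the nitrogen with the methoxycarbonyl group binds the carbon that bears hydrogen. And what has gone? C9-N8 drops to a single bond, and C5-C3 drops to a double bond. The formal charges on the two nitrogens are gone as well. What you have on this side is a neutral five-membered ring with two adjacent nitrogens.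

The two levels differ in how the energy is computed, not in the structures: the geometries are those of B3LYP-D3(BJ)/def2-SVP; all energies are electronic energies in the gas phase; by reaction energy is meant the difference between the separate, relaxed molecules of the two sides. At M06-2X/def2-TZVP this step's reaction energy is -68.4 kcal/mol; at ωB97M-V/def2-TZVP it is -71.9 kcal/mol, a shift of -3.5 kcal/mol. Within the class, over 137 counted steps, the median shift is -3.2 kcal/mol and eight of ten fall between -4.0 kcal/mol and -2.5 kcal/mol; among those counted, this step lies inside that span. For a further step of this class, take 3.2 kcal/mol off its reaction energy at M06-2X/def2-TZVP to estimate the one at ωB97M-V/def2-TZVP, allowing 0.8 kcal/mol (how far that span reaches from its median); it is the shift's spread that the margin measures: how near either level comes to the true value is another matter. Applied to this step, the rule turns -68.4 kcal/mol into -71.6 kcal/mol (less 3.2 kcal/mol), against -71.9 kcal/mol at ωB97M-V/def2-TZVP, 0.3 kcal/mol away, inside the margin.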